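`C[N+:4](C)([CH2:3][CH:5]=[CH2:2])[CH-:9][c:7]1cc(F)cc(F)c1>>C[N:4](C)[C@H:9]([CH2:2][CH:5]=[CH2:3])[c:7]1cc(F)cc(F)c1`

`C[N+:4](C)([CH2:3][CH:5]=[CH2:2])[CH-:9][c:7]1ccccn1>>C[N:4](C)[C@@H:9]([CH2:2][CH:5]=[CH2:3])[c:7]1ccccn1`

The two reactions shown share their class: either one, taken from left to right as drawn, is a [2,3]-sigmatropic rearrangement of an allylic sulfonium or ammonium ylide.

The single change between the two structures is the group on C9: a fluorinated ring in the 3,5-difluorophenyl member, a nitrogen-containing ring in the 2-pyridyl member. On the left-hand side of each reaction stands an overall neutral ylide. N4 carries the formal positive charge and bears two methyl groups, C9 and an allyl chain attached through C3, with C5 in the middle of that chain and C2 at its end. C9 carries the formal negative charge. On the right-hand side of each stands a tertiary amine with no formal charges, in which the allyl chain is attached to C9 through C2, and C3 is the methylene end of the chain. In both members the right-hand side has the C2-C9 bond, which the left-hand side lacks, and the C3-N4 bond is gone. C5-C3 rises to a double bond and C2-C5 drops to a single bond. On both sides the changed group sits on C9, an atom whose bonds change, attached through its ring atom C7. The atoms that distinguish the two groups lie further off: in the 2-pyridyl member the ring nitrogen is bonded to C7, and in the 3,5-difluorophenyl member the two fluorine atoms stand on the ring carbons meta to C7.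

A reaction energy is, for both members, the difference between the reactant and the product, each at its lowest located minimum, left-hand side subtracted from right-hand side; a difference of 1.0 kcal/mol or less is too close to call; above that, the lower reaction energy is the more negative or less positive one; gas phase and electronic energy are common to the four reaction energies; at neither level is a structure relaxed again: reactants and products stand as optimised at B3LYP-D3(BJ)/def2-SVP. The reaction energies at B3LYP-D3(BJ)/def2-SVP are -51.3 kcal/mol (the 3,5-difluorophenyl member) and -42.2 kcal/mol (the 2-pyridyl member): a difference of 9.1 kcal/mol, and the 3,5-difluorophenyl member lies lower. For the reaction energy at ωB97M-V/def2-TZVP the calculation returns -53.6 kcal/mol for the 3,5-difluorophenyl member and -44.1 kcal/mol for the 2-pyridyl member; the two differ by 9.5 kcal/mol, with the 3,5-difluorophenyl member the lower. The difference, the 2-pyridyl member's reaction energy less the 3,5-difluorophenyl member's, is itself a reaction energy: that of a formal exchange, the 2-pyridyl member's reaction run forwards and the 3,5-difluorophenyl member's run backwards. The step from B3LYP-D3(BJ)/def2-SVP to ωB97M-V/def2-TZVP changes the reaction energy of the 3,5-difluorophenyl member by -2.3 kcal/mol and that of the 2-pyridyl member by -1.9 kcal/mol; that takes the difference from +9.1 kcal/mol to +9.5 kcal/mol: a change of 0.4 kcal/mol. In this class, where 32 pairs of 41 reactions are counted, this change of level shifts a reaction energy by 1.3 kcal/mol and the difference within a pair by 0.5 kcal/mol, median sizes; in eight pairs out of ten the difference changes by at most 2.0 kcal/mol; ranking is possible at B3LYP-D3(BJ)/def2-SVP for 12 pairs: at ωB97M-V/def2-TZVP the ranking comes out the same in 11, opposite in none, too close to call in 1; the pairs counted for the class include this pair. If a further pair from the class is to be judged, the difference at B3LYP-D3(BJ)/def2-SVP serves as the estimate at ωB97M-V/def2-TZVP, to within 2.0 kcal/mol eight times out of ten; the ranking is kept in 11 of 12 ranked pairs; a difference changes by 0.5 kcal/mol in the median, a reaction energy on its own shifts by 1.3 kcal/mol: at least twice as much; the accuracy of either level is not what these counts test. Held against that rule, this pair's difference changes by 0.4 kcal/mol, within the rule's 2.0 kcal/mol; the ranking is the same both times: the 3,5-difluorophenyl member lies lower at B3LYP-D3(BJ)/def2-SVP and at ωB97M-V/def2-TZVP.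

How often such an estimate holds was counted on some computed cases of the class; for further cases it may hold less often.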